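`O=[S:6]1CCCC1.C[C@:3]1(C(F)(F)F)[O:4][O:7]1`

Start with what is drawn, before you think about energies. The sulfoxide is a five-membered ring of one sulfur and four carbons. Its sulfur, S6, carries one oxygen and is bonded to two ring carbons. The dioxirane is a three-membered ring of one carbon and two oxygens. Its carbon, C3, carries a methyl group and the trifluoromethyl group. With labels on the reacting atoms, the step reads `O=[S:6]1CCCC1.C[C@:3]1(C(F)(F)F)[O:4][O:7]1>>O=[S:6]1(=[O:4])CCCC1.C[C:3](C(F)(F)F)=[O:7]`.

The step drawn here, read from left to right, is an oxidation of a sulfoxide to a sulfone by a dioxirane.

What has to change? S6-O4 forms, O4-O7 breaks, O4-C3 breaks, and O7-C3 rises to a double bond. So O4 moves to the sulfur, and O7 stays on C3 as the ketone oxygen.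

How high should the climb be from these structures alone? The forecaster reasoned that the trifluoromethyl group on C3 would pull density out of the ring and make the dioxirane a willing electrophile. It thought that the oxygen already on S6 would leave a less available lone pair. It expected the sulfoxide to react less readily than a thioether, though not enormously so. And how far down should the step go? The forecaster reasoned that a weak peroxide ring would be traded for a strong carbonyl bond and a new polar sulfur-oxygen bond. It expected a strongly downhill step.

Now to the numbers. Unless something else is named, an energy here is an electronic energy at ωB97M-V/def2-TZVP on geometries from B3LYP-D3(BJ)/def2-SVP in the gas phase and a barrier is counted from the complex of the two partners. The step faces a 13.0 kcal/mol barrier at ωB97M-V/def2-TZVP//B3LYP-D3(BJ)/def2-SVP in the gas phase, in electronic energy, above the complex of the two partners. As to the climb, the blind forecast of 11.0 kcal/mol for the barrier in electronic energy above the complex of the two partners at ωB97M-V/def2-TZVP//B3LYP-D3(BJ)/def2-SVP in the gas phase turned out 2.0 kcal/mol too low, which counts as a hit.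

What happens when the geometries stay and the level changes? On the geometries optimised at B3LYP-D3(BJ)/def2-SVP, the saddle point's and those of the minima on both sides, the barrier in electronic energy above the complex of the two partners in the gas phase comes to 3.0 kcal/mol at B3LYP-D3(BJ)/def2-SVP, 1.8 kcal/mol at B3LYP-D3(BJ)/6-31G(d), 9.2 kcal/mol at ωB97X-D/6-311+G(d,p) and 13.0 kcal/mol at ωB97M-V/def2-TZVP. Take the geometry's own level as your reference. In electronic energy in the gas phase, the change from B3LYP-D3(BJ)/def2-SVP to B3LYP-D3(BJ)/6-31G(d)//B3LYP-D3(BJ)/def2-SVP lowers the barrier, counted from the complex of the two partners, by 1.2 kcal/mol. The next change goes the other way: in electronic energy in the gas phase, the change from B3LYP-D3(BJ)/def2-SVP to ωB97X-D/6-311+G(d,p)//B3LYP-D3(BJ)/def2-SVP raises the barrier, counted from the complex of the two partners, by 6.2 kcal/mol.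

What does a surrounding solvent do? Going from the gas phase to a conductor-like polarizable continuum model of acetonitrile at B3LYP-D3(BJ)/def2-SVP, in electronic energy, lowers the barrier, counted from the complex of the two partners, by 1.3 kcal/mol. Next to that stands a second treatment: going from the gas phase to the SMD (solvation model based on density) continuum model of acetonitrile at B3LYP-D3(BJ)/def2-SVP, in electronic energy, lowers the barrier, counted from the complex of the two partners, by 1.2 kcal/mol. Now the other solvent. Going from the gas phase to a conductor-like polarizable continuum model of toluene at B3LYP-D3(BJ)/def2-SVP, in electronic energy, moves the barrier, counted from the complex of the two partners, by 0.7 kcal/mol: the two values count as about the same. Here too a second treatment follows: going from the gas phase to the SMD (solvation model based on density) continuum model of toluene at B3LYP-D3(BJ)/def2-SVP, in electronic energy, moves the barrier, counted from the complex of the two partners, by 0.6 kcal/mol: the two values count as about the same.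

Where does the step lead? The path has a reaction energy of -63.4 kcal/mol at B3LYP-D3(BJ)/def2-SVP in the gas phase, in electronic energy, between the minima at the two ends of the path. The calculation gives a reaction energy of -77.6 kcal/mol at ωB97M-V/def2-TZVP//B3LYP-D3(BJ)/def2-SVP in the gas phase, in electronic energy, between the minima at the two ends of the path. The blind forecast of -60.0 kcal/mol for the reaction energy in electronic energy between the minima at the two ends of the path at ωB97M-V/def2-TZVP//B3LYP-D3(BJ)/def2-SVP in the gas phase turned out 17.6 kcal/mol too high.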